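What could the forecaster see, and what not? It saw the reactant `C=[CH:9][C@H:5](C)[C:2](=O)[NH:7]N` and the two products `C[CH:5]=[C:2]=O` and `C=[CH:9][NH:7]N`, together with the bonds that change. It saw no length, no energy and no bond order from any calculation.

The drawn structures say this much. C9, a carbon of the vinyl group, is bonded to C5, and C5 carries a methyl group and the carbonyl carbon C2. C2 in turn is bonded to N7, which bears the terminal amino group. In the step, N7-C9 forms, C5-C9 breaks and N7-C2 breaks. The vinyl group thus moves from carbon to nitrogen, and the acyl part leaves as a separate molecule. The reacting atoms C9, C5, C2 and N7 form a ring of four atoms at the transition state.

How would somebody reason from that alone? The forecaster reasoned that a shift of an alkenyl group through such a four-atom ring should have poor orbital overlap. It argued that the lone pair on the nitrogen and the neighbouring amino group could help, but that they could not make up for two bonds breaking against only one forming. The barrier was therefore expected to be large. The forecaster judged the step to be endothermic, so the transition state should look like the products. On the same reasoning the breaking carbon-carbon bond was expected to be strongly stretched, and the new nitrogen-carbon bond was expected to be advanced though still incomplete.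

What has to be known first is the geometry of the saddle point. Is it a true saddle point at all? The optimised structure has a single imaginary frequency of 565i cm-1, and the path has a single stage. Now the new bond. The product end has N7-C9 measuring 1.39 Å at the product end of the path, and the saddle point shows N7-C9 measuring 1.61 Å at the transition state. For this distance, the forecast of 1.85 Å for N7-C9 came out 0.24 Å too long. Next, the carbon-carbon bond that must be given up. It starts with C5-C9 measuring 1.51 Å at the reactant end of the path and reaches C5-C9 measuring 1.81 Å at the transition state. The forecast of 2.15 Å for C5-C9 came out 0.34 Å too long. The amide bond begins with N7-C2 measuring 1.36 Å at the reactant end of the path and is found with N7-C2 measuring 1.56 Å at the transition state.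

Lengths alone do not tell how far each bond has come; that question needs bond orders. A word on terms: by bond order is meant the Wiberg bond order in the IAO basis, by charge the IAO charge. In these terms N7-C9 stands at 64% of its change in bond order at the transition state, whereas C5-C9 stands at 38% of its change in bond order and N7-C2 stands at 37% of its change in bond order. The bond between C5 and C2 shows a C5-C2 bond order of 1.10. Which motion carries the system over the top? In the calculation, C5-C9 makes up 59% of the stretching of the three forming and breaking bonds in the imaginary mode, while N7-C9 makes up 33% of the stretching of the three forming and breaking bonds in the imaginary mode. And the place of the saddle point between the two ends? Over the whole ring, the three forming and breaking bonds have made 46% of their change in bond order on average at the transition state. As to that place, the blind forecast that the transition state would be late does not hold: the transition state is central.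

Only the energies remain. By way of convention, what follows is electronic energy at B3LYP-D3(BJ)/def2-SVP in the gas phase wherever nothing else is named, with each barrier counted from the minimum at the reactant end of the path. How does the product end stand against the reactant end? The two minima are separated by a reaction energy in electronic energy between the minima at the two ends of the path at B3LYP-D3(BJ)/def2-SVP in the gas phase that comes to 38.9 kcal/mol. How high is the climb, and does it hang on the functional? Single points on the same geometries yield an 87.7 kcal/mol barrier in electronic energy above the minimum at the reactant end of the path at M06-2X/def2-TZVP//B3LYP-D3(BJ)/def2-SVP in the gas phase. A second check comes out as an 87.8 kcal/mol barrier in electronic energy above the minimum at the reactant end of the path at ωB97M-V/def2-TZVP//B3LYP-D3(BJ)/def2-SVP in the gas phase. At the level of the geometry itself the step has an 88.0 kcal/mol barrier in electronic energy above the minimum at the reactant end of the path at B3LYP-D3(BJ)/def2-SVP in the gas phase. On the height, the blind forecast of 60.0 kcal/mol for the barrier in electronic energy above the minimum at the reactant end of the path at B3LYP-D3(BJ)/def2-SVP in the gas phase came out 28.0 kcal/mol too low.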